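In the reaction `[H]/[N:8]=[C:4](/C)N.C/[N:7]=[CH:9]/[NH2:5]>>[H]/[N:5]=[CH:9]\[N:7](C)[NH:8][CH:4](C)N`, C4 carries a methyl group and an amino group and has a double bond to N8. N7 carries a methyl group and has a double bond to C9, and C9 carries a hydrogen and the amino nitrogen N5, which holds H5. Two bonds form, H5-C4 and N7-N8, and N5-H5 breaks. C4-N8 and C9-N7 each drop to a single bond, while N5-C9 rises to a double bond. H5 moves from N5 to C4, and N7 joins N8. The atoms C4, N8, N7, C9, N5 and H5 are the reacting atoms, and at the transition state they form a ring of six atoms.

The forecaster pictured a single cyclic transition state that would carry the hydrogen transfer and the nitrogen-nitrogen closure. From such a cyclic array one would expect a path with a single stage. The forecaster reasoned that a nitrogen-nitrogen single bond would be weak and that two nitrogens with lone pairs would repel on approach. It reasoned that C4 would be a poor acceptor for H5 because its two flanking nitrogens would make it electron rich, a mistaken premise: an amidine carbon is electron poor, and donation from the amino group only tempers that. The forecaster argued that the change at C4 would also surrender conjugation. All these costs should enter the barrier. The forecaster expected a late transition state that would resemble the product. Within it the N7-N8 bond should lead and the arrival of H5 on C4 should lag.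

In what follows, barriers are counted from the complex of the two partners; unless something else is named they are given in electronic energy, in the gas phase, at B3LYP-D3(BJ)/def2-SVP. By bond order is meant the Wiberg bond order in the IAO basis, by charge the IAO charge. The three bonds to watch are H5-C4, N7-N8 and N5-H5. At 5% of the stretch of the path in which the bonds change the electronic energy at B3LYP-D3(BJ)/def2-SVP in the gas phase is 49.0 kcal/mol above the complex of the two partners, with H5-C4 at 1.90 Å (bond order 0.05), N7-N8 at 2.18 Å (0.08), N5-H5 at 1.04 Å (0.85).

Where on the path does the transition state lie? The transition state comes at 34% of the stretch of the path in which the bonds change. The blind forecast that the transition state would be late does not hold: judged by how far the bond changes have come, the transition state is central. The climb to the transition state comes out as a barrier of 79.2 kcal/mol in electronic energy above the complex of the two partners at B3LYP-D3(BJ)/def2-SVP in the gas phase, beside a barrier of 83.7 kcal/mol in electronic energy above the complex of the two partners at ωB97M-V/def2-TZVP//B3LYP-D3(BJ)/def2-SVP in the gas phase. On the height of the climb, the blind forecast of 38.0 kcal/mol for the barrier in electronic energy above the complex of the two partners at B3LYP-D3(BJ)/def2-SVP in the gas phase was 41.2 kcal/mol too low. At the transition state, H5-C4 is further along than N7-N8. Concerning the sequence of these two bonds, the blind forecast that N7-N8 would change before H5-C4 along the path has the calculation leaning against it: H5-C4 is ahead at the transition state, though not by enough on every measure for a firm call. The forecast that the path would run in one stage holds: the path has a single stage.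

The same three bonds, H5-C4, N7-N8 and N5-H5, come up once more. At 98% of the stretch of the path in which the bonds change the electronic energy at B3LYP-D3(BJ)/def2-SVP in the gas phase is 55.6 kcal/mol above the complex of the two partners, with H5-C4 at 1.09 Å (bond order 0.88), N7-N8 at 1.51 Å (0.93), N5-H5 at 1.93 Å (0.03). At 98% of that stretch the path is not yet at its end: the energy there lies 26.9 kcal/mol above the minimum at the product end of the path. The calculation gives a reaction energy in electronic energy between the minima at the two ends of the path at B3LYP-D3(BJ)/def2-SVP in the gas phase that comes to 28.7 kcal/mol.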